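`Fc1ccc([N:6]=[N+:7]=[N-:3])cc1.C[C:5]#[C:9]c1ccco1`

You asked me this: when only the group on C9 changes in this azide and alkyne addition, how far do the barriers move, and what moves with them?

Let us begin with the drawings and with what sits on each reacting atom. For the 2-furyl member the reaction is `Fc1ccc([N:6]=[N+:7]=[N-:3])cc1.C[C:5]#[C:9]c1ccco1>>C[c:5]1[n:3][n:7][n:6](-c2ccc(F)cc2)[c:9]1-c1ccco1`. The azide `[N-:3]=[N+:7]=[N:6]c1ccc(F)cc1` is the same in all five members. Its N6 carries the fluorophenyl ring, N7 is the central nitrogen and N3 is the terminal nitrogen. The alkyne partner is where the members differ. In every one of them C5 carries a methyl group, and C9 carries the group that varies. The five alkynes are `CC#Cc1ccco1` for 2-furyl, `CC#CC(C)C` for isopropyl, `CC#CCOC(C)=O` for acetoxymethyl, `CC#Cc1ccoc1` for 3-furyl and `CC#Cc1ncco1` for oxazol-2-yl.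

Two bonds form in each case, N6-C9 and N3-C5. Drawn for the 2-furyl member, the product is `C[c:5]1[n:3][n:7][n:6](-c2ccc(F)cc2)[c:9]1-c1ccco1`, with C5, N3, N7, N6 and C9 joined in a ring of five atoms. The varied group therefore ends up on the ring carbon bonded to N6, beside the nitrogen that bears the fluorophenyl ring.

You can sort the members into two groups by the atom attached to C9. In three of them, C9 bears a five-membered ring directly. The 2-furyl ring is joined through a carbon bonded to the ring oxygen. The 3-furyl ring is joined through a carbon with one further carbon between it and that oxygen. The oxazol-2-yl ring is joined through the carbon between its oxygen and its nitrogen. In the other two, C9 bears a saturated carbon: the isopropyl carbon with its two methyl groups, or the acetoxymethyl methylene bonded to the ester oxygen.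

Now an expectation from the structures alone. The forecaster reasoned that a group on C9 that conjugates with the triple bond and polarizes it should ease the addition. It reasoned that the size of that group should count as well, since it would come close to the aryl ring on N6. The oxazol-2-yl member was thought to have the lowest barrier, since its ring should both conjugate and withdraw electrons. The forecaster reasoned that the 2-furyl member should come next, with a ring that would conjugate but would be electron-rich. The 3-furyl ring was thought to conjugate less well, and its barrier should be a little above the 2-furyl one. The acetoxymethyl member should stand above all three rings, since it would offer no conjugation and a mild inductive pull. The isopropyl member should have the highest barrier, since it would neither conjugate nor withdraw and would be the largest group beside the aryl ring.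

We need one convention before any energy: energies are given in electronic energy at ωB97M-V/def2-TZVP//B3LYP-D3(BJ)/def2-SVP in the gas phase and a barrier is counted from the complex of the two partners, unless something else is named.

The barriers come next. The blind forecast that the barriers would rise in the order the oxazol-2-yl member, the 2-furyl member, the 3-furyl member, the acetoxymethyl member and the isopropyl member does not hold: in rising order of the barrier in electronic energy above the complex of the two partners at ωB97M-V/def2-TZVP//B3LYP-D3(BJ)/def2-SVP in the gas phase: the acetoxymethyl member, 25.3 kcal/mol, and the oxazol-2-yl member, 25.4 kcal/mol, about the same; the 2-furyl member, 26.7 kcal/mol, and the isopropyl member, 26.8 kcal/mol, and the 3-furyl member, 27.1 kcal/mol, about the same. The series spans a range of 1.8 kcal/mol between the lowest and the highest value of the barrier in electronic energy above the complex of the two partners at ωB97M-V/def2-TZVP//B3LYP-D3(BJ)/def2-SVP in the gas phase in the series.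

How far have the new bonds come at the saddle point? Here bond orders are Wiberg bond orders in the IAO basis and charges are IAO charges, at B3LYP-D3(BJ)/def2-SVP. In this series the transition state is early in all five members. N6-C9 stands at 17% of its change in bond order at the transition state of the 2-furyl member, and N3-C5 stands at 26% of its change in bond order. Turning to the acetoxymethyl member, N6-C9 stands at 20% of its change in bond order at the transition state of the acetoxymethyl member, and N3-C5 stands at 24% of its change in bond order. At the transition state of the acetoxymethyl member, N3-C5 and N6-C9 are about equally far along.

Look also at the two alkyne carbons. The calculation places -0.05 e on C9 at the transition state of the oxazol-2-yl member and 0.01 e on C5. Beside these stand -0.02 e on C9 at the transition state of the isopropyl member and -0.04 e on C5.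

Now the reaction energies. In rising order of the reaction energy in electronic energy between the minima at the two ends of the path at ωB97M-V/def2-TZVP//B3LYP-D3(BJ)/def2-SVP in the gas phase: the oxazol-2-yl member, -65.0 kcal/mol, and the acetoxymethyl member, -64.7 kcal/mol, about the same; the 2-furyl member, -63.6 kcal/mol, and the isopropyl member, -63.2 kcal/mol, and the 3-furyl member, -62.7 kcal/mol, about the same.

Does the reaction energy go along with the barrier here?

Among the five members, in every pair that differs in both, the lower barrier in electronic energy above the complex of the two partners at ωB97M-V/def2-TZVP//B3LYP-D3(BJ)/def2-SVP in the gas phase goes with the lower reaction energy between the minima at the two ends of the path.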